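`Clc1cc(c(/C=N/NC(=O)c2cc3[n:4][c:5](-[c:6]4[cH:1]cc(Cl)c[c:2]4[Cl:7])[n:3]([CH2:8]CC)c3cc2)cc1)Cl`

The part that moves here is the C5-C6 bond, which joins the benzimidazole to its dichlorophenyl ring: `Clc1cc(c(/C=N/NC(=O)c2cc3[n:4][c:5](-[c:6]4[cH:1]cc(Cl)c[c:2]4[Cl:7])[n:3]([CH2:8]CC)c3cc2)cc1)Cl`

The source of the energies and geometries is OrbMol v2, a neural network potential. Picture the dichlorophenyl ring swinging about this bond while the benzimidazole stays put, with the hydrazone arm on the benzene ring ending in another dichlorophenyl ring. The motion is a biaryl-type turn through the plane. Of the four atoms beside the axis, N4 is bare, N3 bears a methylene carbon, C1 bears a hydrogen and C2 bears a chlorine. Those four neighbours are the atoms to watch on the way through. The methylene on N3 begins a propyl chain and carries H8, and H1 is its partner across the bond. In the flat form N3 lines up with C1, and N4 with C2. A second flat form, N3 beside C2, was left out.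

The forecaster read the drawing and weighed the surroundings of the bond. The forecaster judged this flat form to be the less crowded arrangement, with the propyl chain meeting hydrogen and the lone pair on N4 meeting chlorine. It still looked strained, as the methylene carrying H8 collided with H1 and Cl7 pressed on N4. Some relief seemed available from widening the angles at C5 and C6 and from swinging the propyl chain out of the plane. The ortho chlorine appeared to force the rings well apart at the start, though short of perpendicular, as some conjugation survived. Conjugation recovered in the flat form seemed to pay back part of the strain, and the forecaster settled on a moderate barrier.

The calculation traced the path from the outset through the top to the finish. First, the twist. At the outset the twist about C5-C6 is about 65°, at the top 2°, at the finish about 90°. On the twist at the start the forecaster said 55°, which is about 10° too narrow. The potential imitates ωB97M-V with def2-TZVPD. At the top the dihedral angle N3-C5-C6-C2 comes to 178°. Now the contacts along both edges of the molecule. At the top, where N3 meets C1, H8···H1 is down to 1.80 Å. On the edge where N4 faces C2, the closest contact at the top is N4···Cl7 at 2.85 Å. The hinge itself comes next. C5-C6 keeps the value 1.48 Å from start to end. At the outset the angle C5-C6-C1 is 119°, at the top 122°, at the finish 120°. What does the turn cost? Gas-phase electronic energy is meant, counted from the starting form. The path passes through a saddle point 10.9 kcal/mol above the start. The barrier comes from one starting conformer. The forecast of 6.0 kcal/mol for the barrier was 4.9 kcal/mol too low. End minus start comes to 0.7 kcal/mol, and the two count as level.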